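The bonds to be made and broken, named by their atom labels, are read off the reaction `CCN[C:1](=O)[O:8][CH3:7]>>CCN[CH:1]=O.[O:8]=[CH2:7]`. The steps classed with this one are steps that start from one molecule, taken from two public data sets and computed anew; they share one pattern of bonds with it: a carbon-hydrogen bond forms, a carbon-hydrogen bond breaks, a carbon-oxygen bond breaks and a carbon-oxygen single bond becomes a double bond. The sorting looks at the changing bonds and at which of them share an atom, at nothing beyond in the molecule; the members hold up to 9 non-hydrogen atoms. The reactant is the methyl carbamate of ethylamine, and it has no formal charge. C1 is the carbonyl carbon: besides its double bond to oxygen it bears O8 and a nitrogen, which carries one hydrogen and an ethyl group. O8 is the methoxy oxygen, with C1 and C7 as its two neighbours. C7 is the carbon of the methyl group, and H7 is one of its three hydrogens. C1 and C7 have no bond to each other, and O8 is the one atom between them. C7-H7 breaks, C1-O8 breaks, C1-H7 forms and O8-C7 rises to a double bond. At the saddle point the reacting atoms C1, O8, C7 and H7 form a ring of four atoms. The products are the formamide of ethylamine, `CCN[CH:1]=O`, in which C1 bears the former H7 where it bore O8, and formaldehyde, `[O:8]=[CH2:7]`, in which O8 is a carbonyl oxygen on C7. In this class one molecule passes through the saddle point; level, geometries and harmonic frequencies: B3LYP-D3(BJ)/def2-SVP; an ideal gas, 298.15 K, 1 atm; barriers count from the minimum at the reactant end of the path. Zero-point energy, thermal enthalpy and entropy all change on the way up; the first two changes, and minus the temperature times the third, make the electronic barrier a free energy of activation. This step's barrier: 92.2 kcal/mol in electronic energy, 88.7 kcal/mol in free energy; the correction is -3.5 kcal/mol. 63 steps of the class are counted: their median correction is -4.1 kcal/mol, and four of five run from -5.7 kcal/mol to -2.8 kcal/mol; this step's correction lies inside that range. A margin of 1.6 kcal/mol around the electronic barrier less 4.1 kcal/mol took in at least four in five of these steps: keep it for a further step. Checked on this step itself: 88.1 kcal/mol from the rule, 88.7 kcal/mol from the calculation, a distance of 0.6 kcal/mol, inside the margin.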